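Notes to self, structures as drawn: `C=C/[C:9](N)=[N:8]\[C:5](=C)[CH3:2]>>C=C[C:9](N)([N:8]=[C:5]=C)[CH3:2]`. On the left, C9 carries a vinyl group and an amino group and is double-bonded to N8. N8 bears no hydrogen and links C9 to C5. C5 carries a methylene end, by a double bond, and the methyl carbon C2. The steps of its class are taken from two public data sets and computed anew: those in which the same pattern of bonds between the same elements forms, breaks and changes in order.

The reactant is an open chain with three double bonds as drawn and no formal charges: an amidine with a vinyl group on its central carbon C9 and an isopropenyl group on its imine nitrogen N8. C5 and C9 are the two carbons flanking N8, and the methyl group changes from one to the other. C2-C5 breaks and C2-C9 forms, with the three hydrogens of C2 staying in place. C9-N8 drops to a single bond. C5-N8 rises to a double bond. At the saddle point the reacting atoms C2, C5, N8 and C9 form a ring of four atoms. The vinyl group, the amino group and the methylene end take no part in the bond changes and stay on their carbons.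

The product, an isomer of the reactant, is a ketenimine and is still an open chain. New in it is the C2-C9 bond, which gives C9 four neighbours other than hydrogen: vinyl, amino, methyl and N8. C5 now bears two neighbours, N8 and the methylene carbon, each by a double bond.

Barriers from the minimum at the reactant end of the path, in electronic energy, in the gas phase, on geometries optimised at B3LYP-D3(BJ)/def2-SVP. +0.3 kcal/mol: by so much this step's barrier moves from M06-2X/def2-TZVP, 95.5 kcal/mol, to ωB97M-V/def2-TZVP, 95.8 kcal/mol. That move has a median of +0.7 kcal/mol in its class (135 steps computed alike) and runs from -1.7 kcal/mol to +2.5 kcal/mol in eight of ten: this step lies inside that span. What to allow for on a next step of this class computed alike: 2.4 kcal/mol around the barrier at M06-2X/def2-TZVP with the class's median added, as in eight of ten or more of these steps. This step's own sum, 96.2 kcal/mol, misses its barrier at ωB97M-V/def2-TZVP by 0.4 kcal/mol: within the allowance; taken as it is, the barrier at M06-2X/def2-TZVP misses that at ωB97M-V/def2-TZVP by 0.3 kcal/mol; this step is one of the 135 steps counted.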